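Take the groups on the reacting atoms, with the reaction as drawn in front of you: `C[CH:8](O)[CH:1](N)[NH:9][CH3:4]>>N[CH-:1][NH+:9]=[CH2:4].C[CH2:8]O`. C8 bears a hydroxyl group, a methyl group and one hydrogen. Its neighbour C1 bears an amino group and one hydrogen, and its fourth bond runs to N9. N9 bears one hydrogen and links C1 to C4. C4 is the carbon of a methyl group, and H4 is one of the three hydrogens on it. How far apart are C4 and C8 in the chain? Three bonds, through N9 and C1. A class means here the same pattern of bonds that form, break or change their order, between the same elements; its members are steps of two public data sets, computed anew.

Now compare the two sides of the arrow, and you can name the changes yourself. What is lost from the left-hand molecule? C1-C8 breaks, and the one molecule comes apart into two. What else breaks? C4-H4 breaks, and H4 leaves C4. Where does H4 go? To C8: C8-H4 forms, a new bond between two atoms that share none in the reactant. Which molecules stand on the right? The fragment with C8 is ethanol, in which C8 bears two hydrogens, the hydroxyl group and the methyl group. The fragment with C1 carries two formal charges, which the reactant and ethanol lack. C1 bears the amino group, one hydrogen and a formal negative charge. N9 bears one hydrogen and a formal positive charge, and it is drawn with a double bond to C4, now a methylene end.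

Barriers from the minimum at the reactant end of the path, in electronic energy, in the gas phase, on geometries optimised at B3LYP-D3(BJ)/def2-SVP. +1.3 kcal/mol: by so much this step's barrier moves from B3LYP/def2-SVP, 67.3 kcal/mol, to B3LYP-D3(BJ)/def2-SVP, 68.6 kcal/mol. That move has a median of -0.2 kcal/mol in its class (79 steps computed alike) and runs from -0.6 kcal/mol to +0.7 kcal/mol in eight of ten: this step lies over the upper end of that span. A small median move, -0.2 kcal/mol: what counts on a next step of this class computed alike is the allowance, 0.9 kcal/mol around the barrier at B3LYP/def2-SVP with the median added: it held in eight of ten or more of these steps. For this step the sum did not come within the allowance: 67.1 kcal/mol, 1.5 kcal/mol from its barrier at B3LYP-D3(BJ)/def2-SVP; taken as it is, the barrier at B3LYP/def2-SVP misses that at B3LYP-D3(BJ)/def2-SVP by 1.3 kcal/mol; this step is itself among the 79 steps counted. B3LYP-D3(BJ)/def2-SVP puts this step's barrier too low: on the same geometries ωB97M-V/def2-TZVP gives 77.4 kcal/mol.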